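The bonds to be made and broken, named by atom label, come straight from the drawn reaction, `C[C:2]#[N+:4][CH-:7]/[C:9](C)=[N:5]/c1cc(F)cc(F)c1>>C[c:2]1[n:4][cH:7][c:9](C)[n:5]1-c1cc(F)cc(F)c1`. As drawn, from left to right, this step is a ring closure of a C-imidoyl nitrile ylide to an imidazole. One bond has to be made, C2-N5, and no bond has to be broken. The left side is an open chain, the nitrile ylide, with a formal positive charge on N4 and a formal negative charge on C7. C2, one end of the new bond, carries a methyl group and is triply bonded to N4. C7 carries a single hydrogen. The other half of the chain is the imidoyl part: C9 carries the second methyl group and is doubly bonded to N5. N5, the other end of the new bond, carries a phenyl ring with two fluorine atoms, both meta to the carbon attached to N5. The right side is one neutral molecule, an imidazole, a five-membered ring with two nitrogen atoms and no formal charge drawn on any atom. Closing C2-N5 puts C2 between the two ring nitrogens, and N5 becomes the ring nitrogen that carries the fluorinated phenyl group. C2-N4, triple on the left, is drawn as a double bond on the right. C7-C9 rises to a double bond, and C9-N5 drops to a single bond. The class is one in which one molecule becomes another; everything here is at B3LYP-D3(BJ)/def2-SVP in the gas phase, the geometries and harmonic frequencies too; both reaction energies are taken between the reactant and the product, each at its lowest located minimum, the reactant side's energy being taken off the product side's; 298.15 K, every species an ideal gas at 1 atm. In electronic energy the reaction energy is -54.8 kcal/mol, in free energy -50.0 kcal/mol: this step's correction comes to +4.8 kcal/mol. This correction is made of +1.8 kcal/mol in zero-point energy and thermal enthalpy and +3.0 kcal/mol in the entropy term. Taking every class together, over 14,077 computed steps in which one molecule becomes another, none larger than 26 non-hydrogen atoms, the corrections have their median at 0.0 kcal/mol; -1.7 kcal/mol to +2.8 kcal/mol holds four in five; so a step of no known class is estimated by its electronic reaction energy unchanged, with 2.8 kcal/mol as the margin. +4.9 kcal/mol is the median correction of 43 counted steps of this one class; four in five of them lie from +4.0 kcal/mol to +5.7 kcal/mol; this step lies inside that range. The finer rule puts the reaction energy in free energy of a further step of the class at its electronic reaction energy plus 4.9 kcal/mol, margin 0.9 kcal/mol, as far as that range reaches from the median; neither margin says how accurate a reaction energy is at this level: each measures the spread of the correction. On this step the coarser rule adds nothing: -54.8 kcal/mol against -50.0 kcal/mol computed, 4.8 kcal/mol apart, outside the coarser rule's margin of 2.8 kcal/mol. By the class's rule the estimate is -54.8 kcal/mol plus 4.9 kcal/mol, or -49.9 kcal/mol: a gap of 0.1 kcal/mol to the computed -50.0 kcal/mol, inside that rule's margin of 0.9 kcal/mol; the nearer estimate is the class's. B3LYP-D3(BJ)/def2-SVP puts this step's electronic reaction energy too high: on the same geometries ωB97M-V/def2-TZVP gives -61.8 kcal/mol.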